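Notes to self on this step: `O=c1o[cH:8][cH:1][cH:2][c:4]1F.C[C:5]#[C:3]Br>>C[C:5]1=[C:3](Br)[C@:4]2(F)C(=O)O[C@H:8]1[CH:1]=[CH:2]2`.

On seeing these structures the forecaster pictured the ring as a cyclic diene meeting the alkyne in a single transition state. As drawn, from left to right, this step is a Diels-Alder reaction of a 2-pyrone with an alkyne. Partner A is `O=c1o[cH:8][cH:1][cH:2][c:4]1F`, which bears C1, C2, C4 and C8, and partner B is `C[C:5]#[C:3]Br`, which bears C3 and C5.

Reading the drawing: partner A is a six-membered ring with one ring oxygen. C8 is bonded to that oxygen, and C4 carries the fluorine and is bonded to the carbonyl carbon. Partner B carries the bromine on C3 and the methyl group on C5. Two bonds form, C4-C3 and C8-C5. C4 and C8 become the bridgehead carbons of the bicyclic product, and the ester group becomes one of its bridges. C1 and C2 end up joined by a double bond. C3-C5 is drawn triple on the left and double on the right.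

The forecaster reasoned, mistakenly, that the lone pair of the ring oxygen made C8 the electron-rich end of the diene; that lone pair in fact donates to C1 and the far end, C4. It reasoned, again mistakenly, that the fluorine and the neighbouring carbonyl made C4 the electron-poor end; the carbonyl in fact draws π density from C2 and the far end, C8. The forecaster judged the alkyne only mildly polarized and unactivated. The forecaster argued that the pairing as drawn brought the two halogen-bearing carbons together, and it judged that pairing the awkward one. It therefore expected C8-C5 to be further advanced at the transition state and C4-C3 to lag with a clearly longer distance. The forecaster judged the diene moderately reactive, and it reasoned that joining two molecules would put an entropic cost on top of the barrier. The forecaster assumed both new bonds would be partly formed, and it concluded that the transition state would be central.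

Now the computed path. Along the path the bonds change in one stage. How far apart are the reacting carbons at the saddle point? The optimised structure has C4-C3 at 2.35 Å at the transition state. The forecast of 2.38 Å for C4-C3 is 0.03 Å longer than the calculated value and counts as a hit. The other forming bond stands at C8-C5 at 2.21 Å. The forecast of 2.18 Å for C8-C5 is 0.03 Å shorter than the calculated value and counts as a hit. Side by side, C8-C5 at the transition state, 2.21 Å, is shorter than C4-C3, 2.35 Å. For scale, the product has C4-C3 at 1.53 Å at the product end of the path and C8-C5 at 1.53 Å.

And how far have the bonds come by then? The bond orders are of Wiberg's kind, in the IAO basis and the charges are IAO charges, at B3LYP-D3(BJ)/def2-SVP. The old ring shows a bond order of 1.42 for C2-C1 at the transition state, a bond order of 1.39 for C4-C2 and a bond order of 1.39 for C1-C8. The alkyne unit has a bond order of 2.38 for C3-C5. The new bonds carry a bond order of 0.25 for C4-C3 and a bond order of 0.32 for C8-C5. C4-C3 has covered 26% of the way to its product bond order, and C8-C5 has covered 33% of the way to its product bond order. The two forming bonds have made 30% of their change in bond order on average. The blind forecast that the transition state would be central does not hold: the transition state is early.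

How much charge has crossed at that point? Partner A has given up 0.03 e of charge at the transition state, and partner B has taken up 0.03 e of charge at the transition state.

What about the orbitals of the two partners? The gap from the HOMO of partner A to the LUMO of partner B at B3LYP-D3(BJ)/def2-SVP, 7.1 eV, is larger than the gap from the HOMO of partner B to the LUMO of partner A at B3LYP-D3(BJ)/def2-SVP, 4.9 eV.

Then the energies, which need their convention stated: barriers are counted from the separated molecules; unless something else is named they are given in free energy (low modes after Grimme, 1 M), in the gas phase, at M06-2X/def2-TZVP//B3LYP-D3(BJ)/def2-SVP. What does it cost to bend the two molecules into their saddle-point shapes? The electronic distortion energy of partner A at B3LYP-D3(BJ)/def2-SVP in the gas phase, 16.6 kcal/mol, and that of partner B, 16.3 kcal/mol, are about the same. Once bent, the partners meet with an electronic interaction energy of -14.8 kcal/mol between the two distorted partners at the transition state at B3LYP-D3(BJ)/def2-SVP in the gas phase. The 16.6 kcal/mol of electronic energy to distort partner A, the 16.3 kcal/mol of electronic energy to distort partner B and the electronic interaction energy of -14.8 kcal/mol between them add up to the barrier of 18.1 kcal/mol in electronic energy above the separated molecules at B3LYP-D3(BJ)/def2-SVP in the gas phase.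

Across the whole step the calculation has a reaction energy in free energy (low modes after Grimme, 1 M) between the separate, relaxed molecules of the two sides at M06-2X/def2-TZVP//B3LYP-D3(BJ)/def2-SVP in the gas phase that comes to -23.2 kcal/mol.

How high is the step in the end? On the free-energy scale it has a barrier of 35.3 kcal/mol in free energy (low modes after Grimme, 1 M) above the separated molecules at M06-2X/def2-TZVP//B3LYP-D3(BJ)/def2-SVP in the gas phase. The blind forecast of 30.0 kcal/mol for the barrier in free energy (low modes after Grimme, 1 M) above the separated molecules at M06-2X/def2-TZVP//B3LYP-D3(BJ)/def2-SVP in the gas phase lies 5.3 kcal/mol under the calculated value.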